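`[OH+]=C([C:8](Cl)=[CH2:6])/[CH:3]=[CH:4]/C(F)(F)F`

Bonds to make and break in this step, C6-C4, C6-C8 and C3-C4, all carry their labels here: `[OH+]=C([C:8](Cl)=[CH2:6])/[CH:3]=[CH:4]/C(F)(F)F>>OC1=[CH:3][C@H:4](C(F)(F)F)[CH2:6][C+:8]1Cl`. The step drawn here, read from left to right, is a Nazarov cyclisation.

Note to self, start with what the reactant is. It's a cation: a ketone protonated on oxygen, with the formal positive charge drawn on that oxygen, which carries one hydrogen. The carbonyl carbon has no label, so I'll call it the central carbon. It has two alkenyl arms. On one side it is bonded to C8, which bears the chlorine and is double-bonded to C6, a terminal methylene. On the other side it is bonded to C3, which bears one hydrogen and is double-bonded to C4. C4 bears one hydrogen and the trifluoromethyl group. The C3-C4 double bond is drawn trans, with the trifluoromethyl group and the central carbon on opposite sides. Counting along the chain gives C6, C8, the central carbon, C3, C4: five carbons, open, with C6 and C4 at the two ends.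

Now the changes. C6-C4 forms, so the two ends join and a ring closes. C6-C8 drops to a single bond, and C3-C4 drops to a single bond. No bond is drawn breaking outright. What's new in the product is the five-membered carbocycle. The central carbon now holds a hydroxyl group and a double bond to C3, C4 is a drawn stereocentre bearing its hydrogen and the trifluoromethyl group, C6 is a ring methylene, and C8 bears the chlorine and the formal positive charge.

Both barriers are electronic energies in the gas phase, counted from the reactant at its lowest located minimum, on geometries from B3LYP-D3(BJ)/def2-SVP. This step's barrier reads 22.5 kcal/mol at B3LYP/def2-SVP and 20.9 kcal/mol at B3LYP-D3(BJ)/def2-SVP, a move by -1.6 kcal/mol. The class's own record, 73 steps computed alike: a median move of -1.5 kcal/mol, eight of ten from -2.3 kcal/mol to -0.6 kcal/mol: this step lies inside that span. What to allow for on a next step of this class computed alike: 0.9 kcal/mol around the barrier at B3LYP/def2-SVP with the class's median added, as in eight of ten or more of these steps. On this step itself 22.5 kcal/mol with the median added gives 21.0 kcal/mol, 0.1 kcal/mol from the 20.9 kcal/mol at B3LYP-D3(BJ)/def2-SVP: within that allowance; without the median added the miss is 1.6 kcal/mol; this step is itself among the 73 steps counted.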